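Take `C[C:2](O)=[O:6].N[CH2:8][CH2:9][NH2:1]>>C[C:2](O)([OH:6])[CH2:8]N.[NH:1]=[CH2:9]` and ask which bonds have to be made and broken: C8-C2 and H1-O6 are to form, C8-C9 and N1-H1 are to break. A class here gathers steps in which the same bonds change; in this step a carbon-carbon bond forms, a hydrogen-oxygen bond forms, a carbon-carbon bond breaks, a hydrogen-nitrogen bond breaks, a carbon-nitrogen single bond becomes a double bond and a carbon-oxygen double bond becomes a single bond; its fellow members are steps that start from two molecules, from a public data set, recomputed here. Of a structure only the changing bonds, and which of them have an atom in common, decide on membership; 10 non-hydrogen atoms is the largest member's size.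

What are you looking at? One molecule is acetic acid. Its carboxyl carbon, C2, bears a methyl group and a hydroxyl group and is doubly bonded to O6. The other molecule is ethylenediamine, a chain of two methylene carbons, C8 and C9, each bearing an amino group. The nitrogen on C9 is N1, and it carries H1 and one further hydrogen.

What happens to the chain? C8-C9 breaks, and that parts the two methylene carbons. At the carboxyl carbon C8-C2 forms, and C2-O6 drops to a single bond. And the hydrogen? N1-H1 breaks, H1-O6 forms, and C9-N1 rises to a double bond. At the saddle point the reacting atoms form a ring of six atoms: C2, O6, H1, N1, C9 and C8.

What is new in the products? C2 now bears two hydroxyl groups, one of them O6 with the former H1, and also C8 with its amino group. N1 and C9 stand apart as methanimine, where N1 bears one hydrogen and C9 bears two.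

In this class two molecules meet at the saddle point; its barriers here are measured from the separated molecules, at B3LYP-D3(BJ)/def2-SVP, on that level's own geometries and harmonic frequencies, each gas ideal at 1 atm, 298.15 K. To the electronic barrier are added the changes in zero-point energy and thermal enthalpy and the entropy term, which is minus the temperature times the change in entropy. In free energy the barrier of this step reads 89.9 kcal/mol, in electronic energy 79.1 kcal/mol: they differ by the correction, +10.8 kcal/mol. Two molecules become one unit at the saddle point, so free motion turns into vibration: the entropy term alone comes to +13.1 kcal/mol. 92 steps counted for the class: a median correction of +11.3 kcal/mol, four in five between +9.6 kcal/mol and +12.6 kcal/mol; this step's correction lies inside that range. With 11.3 kcal/mol added, the electronic barrier met the barrier in free energy within 1.7 kcal/mol in at least four of five counted steps; the same serves for a further step of the class. Checked on this step itself: 90.4 kcal/mol from the rule, 89.9 kcal/mol from the calculation, a distance of 0.5 kcal/mol, inside the margin.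

How often such an estimate holds was counted on some computed cases of the class; for further cases it may hold less often.

On the same geometries the more reliable ωB97M-V/def2-TZVP gives this step an electronic barrier of 89.4 kcal/mol.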